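In `FC(F)(F)[C:2]#[N+:8][O-:4].C[C:6](c1ncco1)=[O:3]>>C[C@:6]1(c2ncco2)[O:4][N:8]=[C:2](C(F)(F)F)[O:3]1`, you have to make two new bonds, C2-O3 and O4-C6, and none breaks outright. The step drawn here, read from left to right, is a 1,3-dipolar cycloaddition of a nitrile oxide to a carbonyl group.

What are the two molecules? On the left stands `[O-:4][N+:8]#[C:2]C(F)(F)F`: a chain of C2, N8 and O4, with a trifluoromethyl group on C2. C2 is joined to N8 by a triple bond, N8 carries the formal plus charge and O4 the formal minus charge. The partner is `C[C:6](=[O:3])c1ncco1`, a ketone. Its carbonyl carbon C6 is double-bonded to O3 and carries a methyl group and an oxazole ring, a five-membered ring of three carbons, one nitrogen and one oxygen. That ring is attached through its carbon lying between the ring nitrogen and the ring oxygen.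

Which end of the nitrile oxide goes to which end of the carbonyl group? The oxygen end, O4, goes to the carbonyl carbon C6, and the carbon end, C2, goes to the carbonyl oxygen O3. What becomes of the multiple bonds? C2-N8 drops to a double bond, and O3-C6 drops to a single bond.

The product carries no formal charges and holds one new five-membered ring, running from O3 through C2, N8, O4 and C6 back to O3. C6 now bears O3, O4, the methyl group and the oxazole ring, and it is a stereocentre as drawn. C2 now bears O3, the trifluoromethyl group and its double bond to N8.

Both barriers are electronic energies in the gas phase, counted from the separated molecules, on geometries from B3LYP-D3(BJ)/def2-SVP. The barrier of this step: 10.9 kcal/mol at B3LYP-D3(BJ)/def2-SVP; 14.6 kcal/mol at ωB97M-V/def2-TZVP; the move, +3.7 kcal/mol. In its class, 47 steps computed alike, the same change comes to +2.2 kcal/mol in the median and to between +1.5 kcal/mol and +3.0 kcal/mol in eight of ten: this step lies over the upper end of that span. What to allow for on a next step of this class computed alike: 0.8 kcal/mol around the barrier at B3LYP-D3(BJ)/def2-SVP with the class's median added, as in eight of ten or more of these steps. For this step the sum is 13.1 kcal/mol and the barrier at ωB97M-V/def2-TZVP 14.6 kcal/mol: 1.5 kcal/mol apart, outside the allowance; with nothing added the two barriers lie 3.7 kcal/mol apart; this step is one of the 47 steps counted.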